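What is each molecule in this step, and which bonds between the labelled atoms are new and which are gone?

As drawn in `COC[C:8](C)(C)[C:5](=O)[N:2]=[N+:4]=[N-:9]>>COC[C:8](C)(C)[N:2]=[C:5]=O.[N:4]#[N:9]`, C5 is a carbonyl carbon with the azide nitrogen N2 on one side and C8 on the other, and C8 carries two methyl groups and a methoxymethyl group, whose oxygen stands one methylene away from C8. The step drawn here, read from left to right, is a Curtius rearrangement. The left side holds one molecule, an acyl azide. Its azide chain runs from N2 through N4 to N9, with a formal positive charge on N4 and a formal negative charge on N9. The right side holds two molecules. One is an isocyanate, in which N2 stands between C8 and C5, and C5 is double-bonded to N2 and to the oxygen. The other is dinitrogen, made up of N4 and N9, with no formal charge on either atom. The new bond on the product side is C8-N2, a single bond. The bonds that are gone are C8-C5 and N2-N4. C5-N2, single on the left, rises to a double bond. N4-N9, double on the left, is a triple bond on the right.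

Each reaction energy is taken between the separate, relaxed molecules of the two sides; electronic energies in the gas phase are used throughout; the geometries come from B3LYP-D3(BJ)/def2-SVP and stay the same at both levels. This step's reaction energy reads -46.7 kcal/mol at B3LYP-D3(BJ)/def2-SVP and -51.9 kcal/mol at B3LYP-D3(BJ)/def2-TZVP: a shift of -5.2 kcal/mol. In this class, with 224 steps counted, the shift has its median at -4.8 kcal/mol; -5.4 kcal/mol to -4.5 kcal/mol holds eight of ten; among those counted, this step lies inside that span. On a further step of the class, the reaction energy at B3LYP-D3(BJ)/def2-TZVP is estimated as the one at B3LYP-D3(BJ)/def2-SVP less 4.8 kcal/mol; the margin is 0.6 kcal/mol, that span's farthest reach from its median; what the margin covers is the shift's spread among the counted steps, not the error of either level. Worked on this step, -46.7 kcal/mol less 4.8 kcal/mol makes -51.5 kcal/mol; the value computed at B3LYP-D3(BJ)/def2-TZVP is -51.9 kcal/mol, a gap of 0.4 kcal/mol, inside the margin.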